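The forecaster could see the two structures, the bonds that change, the level, the medium and what was asked; it saw no number of the calculation. The reaction as drawn is `Cl[C:2]1=[CH:4]C[CH:8]=[CH:5]1.C/[N:7]=[CH:6]/C1OCCO1>>C[N:7]1[C@@H:8]2C[C@@H:4]([C:2](Cl)=[CH:5]2)[C@@H:6]1C1OCCO1`. The step drawn here, read from left to right, is a hetero-Diels-Alder reaction of a diene with a heterodienophile. Partner A is `Cl[C:2]1=[CH:4]C[CH:8]=[CH:5]1`, which bears C2, C4, C5 and C8, and partner B is `C/[N:7]=[CH:6]/C1OCCO1`, which bears C6 and N7. Partner A is a ring of five carbon atoms with chlorine on C2, double bonds at C2-C4 and C5-C8, and one methylene carbon joining C4 to C8. In partner B, N7 bears a methyl group, and C6 bears a five-membered ring with two oxygen atoms. Two bonds form, C4-C6 and C8-N7. As drawn, C2-C5 rises to a double bond, while C4-C2, C5-C8 and C6-N7 each drop to a single bond. The methylene carbon ends up as a one-atom bridge between C4 and C8. The reacting atoms form a ring of six atoms in an exo transition state.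

The forecaster reasoned that the imine would be a weak dienophile. It thought that neither the methyl group on N7 nor the acetal on C6 would lower the empty orbital of the imine much. It expected the acetal oxygens to withdraw somewhat by induction and to stay out of conjugation. The forecaster judged that the chlorine on C2 would only mildly perturb the diene orbitals. It expected a slightly lowered filled orbital on the diene, and it thought this would make the pairing a little worse. The forecaster argued that the entropy cost of uniting two molecules would come on top, with no catalyst present. The forecaster reasoned that the barrier should stand above that of an activated alkene with this diene. For the geometry, the forecaster reasoned that a polarised imine should give an asynchronous transition state. It judged C6 to be the electrophilic end and expected a shorter C4-C6 distance. It thought that the lone pair on N7 would make that atom less willing to accept electron density, and it expected a longer C8-N7 distance. The forecaster pictured one bond fairly advanced and the other trailing, and it concluded that the transition state would be central.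

Now to the calculation. Unless something else is named, barriers are counted from the separated molecules and given in free energy (harmonic, 1 atm), in the gas phase, at ωB97M-V/def2-TZVP//B3LYP-D3(BJ)/def2-SVP. The path runs in one stage, and the saddle point has a single imaginary frequency of 503i cm-1. How high is the climb? On the geometries optimised at B3LYP-D3(BJ)/def2-SVP, the saddle point's and those of the minima on both sides, the barrier in free energy (harmonic, 1 atm) above the separated molecules in the gas phase comes to 30.2 kcal/mol at B3LYP-D3(BJ)/def2-SVP, 30.6 kcal/mol at B3LYP-D3(BJ)/6-31G(d), 32.0 kcal/mol at M06-2X/6-31G(d), 33.2 kcal/mol at PBE0-D3(BJ)/def2-TZVP and 37.1 kcal/mol at ωB97M-V/def2-TZVP. The blind forecast of 30.0 kcal/mol for the barrier in free energy (harmonic, 1 atm) above the separated molecules at ωB97M-V/def2-TZVP//B3LYP-D3(BJ)/def2-SVP in the gas phase turned out 7.1 kcal/mol too low. For the step as a whole, the calculation arrives at a reaction energy of -2.3 kcal/mol at ωB97M-V/def2-TZVP//B3LYP-D3(BJ)/def2-SVP in the gas phase, in free energy (harmonic, 1 atm), between the separate, relaxed molecules of the two sides. On the medium, at B3LYP-D3(BJ)/def2-SVP, in electronic energy, the SMD (solvation model based on density) continuum model of toluene in place of the gas phase raises the barrier, counted from the separated molecules, by 2.1 kcal/mol, and at B3LYP-D3(BJ)/def2-SVP, in electronic energy, the SMD (solvation model based on density) continuum model of acetonitrile in place of the gas phase raises the barrier, counted from the separated molecules, by 3.0 kcal/mol.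

The geometry comes next, starting from the new carbon-carbon bond. The path ends with a C4-C6 distance of 1.56 Å at the product end of the path, and the optimised saddle point has a C4-C6 distance of 2.05 Å at the transition state. The forecast of 2.15 Å for C4-C6 turned out 0.10 Å too long, which counts as a hit. The new carbon-nitrogen bond ends with a C8-N7 distance of 1.49 Å at the product end of the path, and the saddle point has a C8-N7 distance of 2.21 Å at the transition state. The forecast of 2.40 Å for C8-N7 turned out 0.19 Å too long. In the motion across the saddle, of the stretching of the two forming bonds in the imaginary mode, C4-C6 makes up 69%.

By bond order is meant the Wiberg bond order in the IAO basis, by charge the IAO charge, at B3LYP-D3(BJ)/def2-SVP. How far have the bonds come at the saddle point? The two new bonds appear as C4-C6 with a bond order of 0.46 at the transition state and C8-N7 with a bond order of 0.34. Around the ring stand C2-C5 with a bond order of 1.39, C4-C2 with a bond order of 1.34 and C5-C8 with a bond order of 1.44. The imine part of the ring has C6-N7 with a bond order of 1.44. On the scale from one end of the path to the other, C4-C6 stands at 48% of its change in bond order, and C8-N7 stands at 35% of its change in bond order. The two forming bonds have made 41% of their change in bond order on average. The blind forecast that the transition state would be central holds: the transition state is central.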